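`COc1ccc(-[c:9]2[n:1][s:5][c:3](=O)[o:4]2)cc1>>COc1ccc([C:9]#[N+:1][S-:5])cc1.O=[C:3]=[O:4]`

`O=[c:3]1[o:4][c:9](-c2ccc(Cl)cc2)[n:1][s:5]1>>O=[C:3]=[O:4].Clc1ccc([C:9]#[N+:1][S-:5])cc1`

As drawn, from left to right, either reaction is a loss of carbon dioxide from a 1,3,4-oxathiazol-2-one to a nitrile sulfide.

The single change between the two structures is the aryl group on C9: the 4-methoxyphenyl member carries a phenyl ring with a methoxy group para to the ring carbon bonded to C9, and the 4-chlorophenyl member carries a phenyl ring with a chlorine atom in that same para position. Each reactant contains a five-membered ring, which runs from C9 through N1, S5, C3 and O4 and closes back onto C9. C3 also bears a carbonyl oxygen outside the ring. In both members two bonds break, C9-O4 and S5-C3, and the ring opens into two fragments. Within the first fragment, C3-O4 rises to a double bond, and C3 with its two oxygen atoms leaves as carbon dioxide. The second fragment is the nitrile sulfide, a chain of C9, N1 and S5 in which C9-N1 is drawn as a triple bond, N1 carries a formal positive charge and S5 a formal negative charge. The varied aryl group stays on C9, an atom of one breaking bond, while the methoxy group or chlorine atom stands further off, across the phenyl ring.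

Either member's barrier starts from the reactant at its lowest located minimum; electronic energy and the level B3LYP-D3(BJ)/def2-SVP hold for every barrier here; at 1.0 kcal/mol or less a gap counts as too close to call; one set of geometries, from the gas phase, serves both media.

In the gas phase, the 4-methoxyphenyl member has a barrier of 33.4 kcal/mol and the 4-chlorophenyl member one of 34.2 kcal/mol: 0.8 kcal/mol apart, and so too close to call.

The barriers in a conductor-like polarizable continuum model of toluene are 32.4 kcal/mol for the 4-methoxyphenyl member and 33.7 kcal/mol for the 4-chlorophenyl member, a gap of 1.3 kcal/mol with the 4-methoxyphenyl member as the lower.

Set against the gas phase, the conductor-like model of toluene moves the 4-methoxyphenyl member's barrier by -1.0 kcal/mol and the 4-chlorophenyl member's by -0.5 kcal/mol; taken as the 4-chlorophenyl member's barrier less the 4-methoxyphenyl member's, the gap is +0.8 kcal/mol in the gas phase and +1.3 kcal/mol in the conductor-like model of toluene, a move of 0.5 kcal/mol.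

With 189 pairs of 157 reactions of this class counted, by size, the median move is 0.5 kcal/mol for a barrier and 0.3 kcal/mol for a gap, and eight gaps of ten move by 0.6 kcal/mol or less; of the 73 pairs whose gap is called in the gas phase, the order is kept in the conductor-like model of toluene by 63, turned round by none and too close to call for 10; this pair is one of those counted.

For a further pair of this class, the gap in the conductor-like model of toluene is usually found within 0.6 kcal/mol of the gap in the gas phase; a single barrier moves further, though by less than twice as much: 0.5 kcal/mol in the median against 0.3 kcal/mol; these numbers are on the change of medium alone, not on how true the continuum model is.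

For this pair the gap's move is 0.5 kcal/mol: within the 0.6 kcal/mol of eight in ten; and an order that cannot be called in the gas phase is called in the conductor-like model of toluene: the lower barrier is the 4-methoxyphenyl member's.

How often such an estimate holds was counted on some computed cases of the class; for further cases it may hold less often.

With the geometries unchanged, a better level, ωB97M-V/def2-TZVP, gives gas-phase barriers of 40.5 kcal/mol for the 4-methoxyphenyl member and 42.0 kcal/mol for the 4-chlorophenyl member.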